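Seeing `Cc1[nH]c(N)nc1O` set against `CC12NC1(N)N=C2O`, the forecaster thought first of a five-membered ring that would have to give up its delocalised stabilisation. The forecaster reasoned that two ring carbons with one atom between them would be pushed toward each other across the ring. It reasoned that the result would be a bicyclic skeleton of a three-membered and a four-membered ring sharing an edge. The forecaster concluded that such a product should lie very high above the reactant. From that it inferred that the barrier should be close to the reaction energy, and that the transition state should be late. The forecaster judged that the amino, hydroxyl and methyl groups would do nothing to ease the climb. For the geometry, the forecaster assumed that the separation of the two carbons should already be shortened a good way toward an ordinary single bond at the saddle point, with both carbons expected to be pyramidal. The forecaster pictured the collapse as akin to a thermally forbidden process and expected a very large barrier on that ground.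

The drawn structures fix the frame of the question. In the labelled reaction `C[c:3]1[nH][c:2](N)[n:4][c:9]1O>>C[C:3]12N[C:2]1(N)[N:4]=[C:9]2O`, C3 carries the methyl group, C2 the amino group and C9 the hydroxyl group. The ring nitrogen that bears hydrogen lies between C2 and C3, and N4 lies between C2 and C9. The one bond that is new in the drawing is C2-C3, which forms across the ring and closes a three-membered ring of C2, C3 and that nitrogen. The four atoms C2, N4, C9 and C3 are then left as the second, four-membered ring, and the only double bond drawn in the product is C9-N4. No bond of the drawing is broken.

As to the course of the path, the path runs in one stage. The saddle point is characterised by a single imaginary frequency of 501i cm-1. The geometry there is the natural place to begin, and the calculation gives C2-C3 at 1.75 Å at the transition state, to be set beside C2-C3 at 1.49 Å at the product end of the path. On this distance, the blind forecast of 1.92 Å for C2-C3 at the transition state is 0.17 Å longer than the calculated value.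

How far the electronic reorganisation has come at that point is a separate question, and a convention is needed for it: bond orders are Wiberg bond orders in the IAO basis and charges are IAO charges, at B3LYP-D3(BJ)/def2-SVP. The new bond appears with a C2-C3 bond order of 0.49 at the transition state. Around the four-membered ring the calculation gives a C9-C3 bond order of 1.12, a C9-N4 bond order of 1.48 and a C2-N4 bond order of 0.98. For the charges on the two carbons that join, the calculation gives 0.30 e on C2 at the reactant end of the path and 0.43 e on C2 at the transition state. For its partner the values are -0.04 e on C3 at the reactant end of the path and -0.11 e on C3 at the transition state. In terms of progress, C2-C3 stands at 50% of its change in bond order. On the position of the saddle point along the path, the blind forecast that the transition state would be late does not hold: the transition state is central.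

What remains is the energy, and here too a convention comes before the values: unless something else is named, an energy here is an electronic energy at ωB97M-V/def2-TZVP on geometries from B3LYP-D3(BJ)/def2-SVP in the gas phase, and a barrier is counted from the minimum at the reactant end of the path. Between the two minima the calculation gives a 68.5 kcal/mol reaction energy in electronic energy between the minima at the two ends of the path at ωB97M-V/def2-TZVP//B3LYP-D3(BJ)/def2-SVP in the gas phase. For the height of the saddle point three functionals were applied to the same geometries. The calculation at the geometry level gives a barrier in electronic energy above the minimum at the reactant end of the path at B3LYP-D3(BJ)/def2-SVP in the gas phase that comes to 84.3 kcal/mol. A second functional gives a barrier in electronic energy above the minimum at the reactant end of the path at M06-2X/def2-TZVP//B3LYP-D3(BJ)/def2-SVP in the gas phase that comes to 80.0 kcal/mol. The third gives a barrier in electronic energy above the minimum at the reactant end of the path at ωB97M-V/def2-TZVP//B3LYP-D3(BJ)/def2-SVP in the gas phase that comes to 79.3 kcal/mol. On this quantity, the blind forecast of 88.0 kcal/mol for the barrier in electronic energy above the minimum at the reactant end of the path at ωB97M-V/def2-TZVP//B3LYP-D3(BJ)/def2-SVP in the gas phase lies 8.7 kcal/mol over the calculated value. At this level the calculated barrier lies further above the reaction energy than was suggested by the forecaster's guess that the two would be close.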